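What stands between these two species and a new carbon-carbon bond? The reaction as drawn is `O=S(C1[C@@H](COCc2ccccc2)O[C@@H](OC)C=1)(=O)[CH:3]=[CH2:6].C[CH:1]C>>[C@H]1(O[C@H](COCc2ccccc2)C(=C1)S(=O)(=O)[CH:3][CH2:6][CH:1](C)C)OC`.

The step is an attack of a carbon radical at the methylene end of an alkene that bears a sulfonyl group.

What has to change? Reading the two sides, C6-C1 forms, and no bond breaks as drawn. C6-C3 drops to a single bond. The unpaired electron sits on C1 in the isopropyl radical, and in the product it sits on C3. Which groups stand at these atoms? C1 carries two methyl groups. C6 is a methylene carbon, and C3 carries the sulfonyl group. The sulfur also holds a five-membered ring with one oxygen, and that ring bears a methoxy group and a benzyloxymethyl group. What part do these groups play? The drawing leaves that open, and a sceptic leaves it open too.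

What can be pinned down is the geometry. How far apart are C6 and C1 at the saddle point, and how long is C6-C3 there? The optimised structure shows C6-C1 of length 2.32 Å at the saddle, beside C6-C3 measuring 1.35 Å in the transition structure. What are the reference lengths for these two bonds? The alkene of the substrate comes in with C6-C3 measuring 1.32 Å in the path's first minimum. The computed product has a C6-C1 distance of 1.55 Å at the product end of the path, beside a C6-C3 length of 1.48 Å in the path's last minimum.

Now the energy, and an energy needs its frame: here that is the setting: gas-phase electronic energy, with barriers counted from the complex of the two partners. The origin of both energies and geometries is OrbMol v2 (a neural network potential). How high is the climb? The calculation puts it at a 2.5 kcal/mol barrier. And where does the step finish? Computed for this step is a -26.7 kcal/mol reaction energy between the path's two minima. The start is one located arrangement of the partners, in one conformer, which need not be the lowest. The potential was built to copy ωB97M-V in def2-TZVPD.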